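A: The forecaster saw the structures and the bonds that change, along with the level, the medium and the question. It saw no number of the calculation.

B: What exactly was on the page?

A: The reaction is `C[Si:1](C)(C)[C:5](c1cc(F)cc(F)c1)=[O:9]>>C[Si:1](C)(C)[O:9][C:5]c1cc(F)cc(F)c1`. As drawn, from left to right, this step is a 1,2-shift of silicon from carbon to oxygen in an acylsilane.

B: Which bonds are at stake?

A: Si1-O9 forms and Si1-C5 breaks. C5-O9 drops to a single bond. C5 keeps O9 and the difluorophenyl ring, and the three methyl groups stay on Si1.

B: What did the forecaster draw from those structures?

A: The forecaster reasoned that the affinity of silicon for oxygen would drive the shift. It argued that the new silicon-oxygen bond should be much stronger than the bond lost to carbon. The forecaster expected the conversion of a carbonyl group into a carbene to cost a great deal. It concluded that the product should lie well above the reactant.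

B: And the shape of the saddle point?

A: The forecaster reasoned that an uphill product should make the transition state resemble that product. It concluded that the transition state would be late. It expected Si1-C5 to be stretched well beyond a normal bond. It expected Si1-O9 to be close to a normal silicon-oxygen bond.

B: And the height of the climb?

A: The forecaster argued that the forming silicon-oxygen bond should partly offset the carbene cost along the path. It expected the barrier to stand above the endergonicity of the step.

B: Start with the geometry, then. What does the bond to carbon look like?

A: The optimised reactant has Si1-C5 measuring 1.95 Å at the reactant end of the path. The saddle point has Si1-C5 measuring 2.05 Å at the transition state; the forecast of 2.25 Å for Si1-C5 came out 0.20 Å too long.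

B: And the bond to oxygen?

A: The product carries Si1-O9 measuring 1.75 Å at the product end of the path. The saddle point shows Si1-O9 measuring 1.89 Å at the transition state; the forecast of 1.90 Å for Si1-O9 came out 0.01 Å too long, which counts as a hit.

B: How far have the bonds come at that point?

A: The bond orders are of Wiberg's kind, in the IAO basis and the charges are IAO charges, at B3LYP-D3(BJ)/def2-SVP. The calculation has Si1-O9 with a bond order of 0.40 at the transition state, Si1-C5 with a bond order of 0.48 and C5-O9 with a bond order of 1.58. Si1-O9 has covered 58% of the way to its product bond order, and Si1-C5 has covered 44% of the way to its product bond order. Along the path the bonds change in one stage. The two forming and breaking bonds have made 51% of their change in bond order on average at the transition state; the blind forecast that the transition state would be late does not hold: the transition state is central.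

B: Where does the charge sit on the three reacting atoms?

A: On silicon the computed values are a charge of 1.04 e on Si1 at the reactant end of the path and a charge of 1.23 e on Si1 at the transition state. On the oxygen they are a charge of -0.39 e on O9 at the reactant end of the path and a charge of -0.46 e on O9 at the transition state. The carbon has a charge of 0.11 e on C5 at the reactant end of the path and a charge of 0.02 e on C5 at the transition state.

B: Now the energies. What does the step cost from end to end?

A: Energies are given in free energy (harmonic, 1 atm) at ωB97M-V/def2-TZVP//B3LYP-D3(BJ)/def2-SVP in the gas phase, unless something else is named, and a barrier is counted from the reactant at its lowest located minimum. Between the two sides stands a 20.5 kcal/mol reaction energy in free energy (harmonic, 1 atm) between the separate, relaxed molecules of the two sides at ωB97M-V/def2-TZVP//B3LYP-D3(BJ)/def2-SVP in the gas phase.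

B: What does a continuum medium do to the climb?

A: Going from the gas phase to the SMD (solvation model based on density) continuum model of toluene at B3LYP-D3(BJ)/def2-SVP, in electronic energy, moves the barrier, counted from the reactant at its lowest located minimum, by 0.5 kcal/mol, which counts as about the same. Going from the gas phase to the SMD (solvation model based on density) continuum model of acetonitrile at B3LYP-D3(BJ)/def2-SVP, in electronic energy, raises the barrier, counted from the reactant at its lowest located minimum, by 1.4 kcal/mol.

B: And the barrier itself?

A: Keeping the structures of the saddle point and of the minima on both sides as B3LYP-D3(BJ)/def2-SVP gave them, the barrier in free energy (harmonic, 1 atm) above the reactant at its lowest located minimum in the gas phase is 35.3 kcal/mol at B3LYP-D3(BJ)/def2-SVP, 33.4 kcal/mol at B3LYP-D3(BJ)/6-31G(d), 31.9 kcal/mol at B3LYP-D3(BJ)/def2-TZVP, 31.6 kcal/mol at ωB97X-D/def2-TZVP and 28.6 kcal/mol at ωB97M-V/def2-TZVP. The blind forecast of 31.0 kcal/mol for the barrier in free energy (harmonic, 1 atm) above the reactant at its lowest located minimum at ωB97M-V/def2-TZVP//B3LYP-D3(BJ)/def2-SVP in the gas phase came out 2.4 kcal/mol too high.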